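Read the drawing of `Fc1ccccc1[S@@:7](=[O:5])[S:4][CH2:2]c1ccccc1>>Fc1ccccc1[S:7][OH:5].c1ccc([CH:2]=[S:4])cc1` group by group. A fluorophenyl ring sits on S7, which also carries O5 and is bonded to S4. S4 is bonded to C2, and C2 bears a phenyl ring and H2. The products are `[OH:5][S:7]c1ccccc1F` and `[S:4]=[CH:2]c1ccccc1`. As drawn, H2-O5 forms, while C2-H2 and S4-S7 break; C2-S4 rises to a double bond and S7-O5 drops to a single bond. At the transition state the reacting atoms form a ring of five atoms.

The step drawn here, read from left to right, is a syn elimination of a thiosulfinate over five centres, giving a thiocarbonyl compound and a sulfenic acid.

What has to be known? How high is the saddle point between these two ends, does that height remain one number when the kind of energy changes, and where does the count begin?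

Unless something else is named, barriers are counted from the reactant at its lowest located minimum and given in electronic energy, in the gas phase, at ωB97M-V/def2-TZVP//B3LYP-D3(BJ)/def2-SVP. On that footing the calculation finds a barrier of 26.4 kcal/mol at ωB97M-V/def2-TZVP//B3LYP-D3(BJ)/def2-SVP in the gas phase, in electronic energy, above the reactant at its lowest located minimum.

What does zero-point energy do to that number? The count comes to a barrier of 22.9 kcal/mol at ωB97M-V/def2-TZVP//B3LYP-D3(BJ)/def2-SVP in the gas phase, in electronic energy with zero-point energy, above the reactant at its lowest located minimum. Does the level used for the geometries show a shift as well? There, at B3LYP-D3(BJ)/def2-SVP in the gas phase, electronic energy with zero-point energy in place of electronic energy lowers the barrier, counted from the reactant at its lowest located minimum, by 3.5 kcal/mol.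

The enthalpy of activation is the difference in enthalpy between the transition state and the reactant, with zero-point and thermal energy included. For this step the optimised structures yield a barrier of 22.7 kcal/mol at ωB97M-V/def2-TZVP//B3LYP-D3(BJ)/def2-SVP in the gas phase, in enthalpy, above the reactant at its lowest located minimum.

And once free energy is asked for? The harmonic treatment brings a barrier of 22.6 kcal/mol at ωB97M-V/def2-TZVP//B3LYP-D3(BJ)/def2-SVP in the gas phase, in free energy (harmonic, 1 atm), above the reactant at its lowest located minimum. Does the handling of the low modes matter? The treatment after Grimme brings a barrier of 22.9 kcal/mol at ωB97M-V/def2-TZVP//B3LYP-D3(BJ)/def2-SVP in the gas phase, in free energy (low modes after Grimme, 1 atm), above the reactant at its lowest located minimum.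

What remains is the standard state. The harmonic count at that concentration stands at a barrier of 22.6 kcal/mol at ωB97M-V/def2-TZVP//B3LYP-D3(BJ)/def2-SVP in the gas phase, in free energy (harmonic, 1 M), above the reactant at its lowest located minimum. With the low modes after Grimme, the computed value is a barrier of 22.9 kcal/mol at ωB97M-V/def2-TZVP//B3LYP-D3(BJ)/def2-SVP in the gas phase, in free energy (low modes after Grimme, 1 M), above the reactant at its lowest located minimum.

Where does the count begin? The reactant here is one molecule, and the minimum at the reactant end of the path is a starting point of its own. From that point the saddle lies at a barrier of 26.4 kcal/mol at ωB97M-V/def2-TZVP//B3LYP-D3(BJ)/def2-SVP in the gas phase, in electronic energy, above the minimum at the reactant end of the path.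

Where does the step lead? The step has an 8.4 kcal/mol reaction energy at ωB97M-V/def2-TZVP//B3LYP-D3(BJ)/def2-SVP in the gas phase, in electronic energy, between the minima at the two ends of the path. It also has a -2.6 kcal/mol reaction energy at B3LYP-D3(BJ)/def2-SVP in the gas phase, in electronic energy, between the minima at the two ends of the path.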